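Student: If I see only the structures of this fragmentation, how high a barrier and what kind of saddle point would somebody forecast, and what does the calculation give?

Tutor: Let me begin with the forecaster's first thought. The forecaster pictured four centres acting at once in a small ring. It reasoned that a ring of this size would give poor overlap, so the barrier should be high. The forecaster thought that the two products would each gain some stabilisation from their nitrogen substituents. It reasoned that the imine carbon could accept the hydrazine nitrogen, and that the amino group next door would help to push the carbon-nitrogen bond apart. The forecaster concluded that this polar character should bring the barrier down somewhat from that of a purely thermal four-centre step. For the geometry, the forecaster expected both breaking bonds to be stretched substantially but not broken. It thought that the carbon-carbon bond would be the stiffer and less polar of the two, and it guessed the greater length for that bond. The carbon-nitrogen bond was expected to be somewhat shorter. The forecaster argued that bond making and bond breaking would be balanced and that the reaction would not release much energy, so the transition state should be central.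

Now let us read the structures ourselves. The reactant is `[H]/N=[CH:5]/[C@@H:8](C)[C@H:9](N)[NH:1]N`. N1 belongs to the hydrazine group and is bonded to C9, which also bears an amino group. C9 is bonded to C8, which bears a methyl group and the imine carbon C5. The products are `C/[CH:8]=[CH:9]/N` and `[H]/N=[CH:5]/[NH:1]N`. Setting the two sides next to each other, N1-C5 forms, C8-C5 breaks and C9-N1 breaks, while C9-C8 rises to a double bond. The reacting atoms N1, C9, C8 and C5 make a ring of four atoms at the transition state.

Bond orders (Wiberg, IAO basis) and IAO charges are ours, at B3LYP-D3(BJ)/def2-SVP on the geometries of the RGD1 data set. The saddle point and the energies are that set's own: electronic energies at B3LYP-D3/TZVP in the gas phase, each side as the set optimised it, each molecule on its own. The set assigned the saddle point to this reaction with a trained classifier, and it reports no path followed from it at a DFT level.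

Look at the geometry of that ring. The calculation gives 1.55 Å for N1-C5 and 1.68 Å for C8-C5 and 1.99 Å for C9-N1 at the transition state. The bond orders go with these lengths: the calculation finds an N1-C5 bond order of 0.84, a C8-C5 bond order of 0.74 and a C9-N1 bond order of 0.43. On the two breaking bonds: the bond order of C8-C5 at the transition state, 0.74, is larger than that of C9-N1, 0.43. The bond between the two carbons of the coming alkene shows a C9-C8 bond order of 1.07 at the transition state.

How far has each bond come? On the new bond: N1-C5 has made 70% of its change in bond order. On the breaking ones: C8-C5 has made 25% of its change in bond order, and C9-N1 has made 57% of its change in bond order. Comparing shares at the saddle point, at the transition state, N1-C5 is further along than C8-C5, and at the transition state, C9-N1 is further along than C8-C5. For the ring as a whole, on average the three forming and breaking bonds stand at 51% of their change in bond order at the transition state.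

The charges tell how the ring atoms are polarised. The calculation puts a charge of 0.11 e on C5 and a charge of -0.18 e on C8. Beside them stand a charge of 0.11 e on C9 and a charge of -0.21 e on N1.

Now the energies. The calculation gives a barrier of 56.1 kcal/mol above the reactant. For the two sides it gives a 9.3 kcal/mol reaction energy. For the back reaction there is a reverse barrier above the separate products that comes to 46.9 kcal/mol.

That leaves the verdicts, item by item. On the carbon-carbon bond: the blind forecast of 2.15 Å for C8-C5 at the transition state was 0.47 Å too long. On the carbon-nitrogen bond: the forecast of 2.05 Å for C9-N1 was 0.06 Å too long, which counts as a hit. On the look of the saddle point: the blind forecast that the transition state would be central holds: this is a central transition state. On the height: the blind forecast of 45.0 kcal/mol for the barrier was 11.1 kcal/mol too low.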